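`FC(F)(F)[C:7]([CH:8]=[C:1]=[O:2])=[O:4].C[C:5](c1cccc(Cl)c1)=[O:6]>>C[C@@:5]1(c2cccc(Cl)c2)[O:4][C:7](C(F)(F)F)=[CH:8][C:1](=[O:2])[O:6]1`

`C[C:7](=[O:4])[CH:8]=[C:1]=[O:2].C[C:5](c1cccc(Cl)c1)=[O:6]>>C[C:7]1=[CH:8][C:1](=[O:2])[O:6][C@:5](C)(c2cccc(Cl)c2)[O:4]1`

One class holds both reactions shown: taken from left to right as drawn, either one is a [4+2] cycloaddition of an alpha-oxoketene with a carbonyl compound to a 1,3-dioxin-4-one.

Same in both members: the ketone on the left-hand side, with C5 double-bonded to O6 and carrying a methyl group and a chlorophenyl ring, chlorine meta. Its partner on that side is the alpha-oxoketene, with O4 double-bonded to C7, C7 joined to C8, and C8 double-bonded to C1, which is in turn double-bonded to O2. The right-hand side of each member is one molecule with a six-membered ring, running O4, C5, O6, C1, C8, C7, and O2 outside the ring on C1.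

New on the right: two bonds, O4-C5 and C1-O6, and these close the ring. C7-C8 rises to a double bond. O4-C7 drops to a single bond. C8-C1 drops to a single bond. C5-O6 drops to a single bond. As drawn, no bond breaks outright. C5 ends up with four single bonds: to O4, O6, its methyl group and its ring.

The one changed group hangs on C7: trifluoromethyl in the trifluoromethyl member, methyl in the methyl member. On the left-hand side C7 is a carbonyl carbon; on the right-hand side it is a ring carbon between O4 and C8. On both sides the group sits directly on an atom whose bonds change, one atom away from O4, an end of the new bond O4-C5.

The same structures, those optimised at B3LYP-D3(BJ)/def2-SVP, are used at both levels; one definition serves both members: right-hand side less left-hand side, taken between the separate, relaxed molecules of the two sides; which member has the lower, that is the more negative, reaction energy is said only for differences above 1.0 kcal/mol; what is compared throughout is the electronic reaction energy in the gas phase.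

Taken at B3LYP-D3(BJ)/def2-SVP, the reaction energy is -28.9 kcal/mol in the trifluoromethyl member's case and -29.4 kcal/mol in the methyl member's: too close to call, the difference being 0.5 kcal/mol.

At B3LYP-D3(BJ)/def2-TZVP the reaction energy of the trifluoromethyl member is -20.7 kcal/mol and that of the methyl member -22.0 kcal/mol; the difference comes to 1.3 kcal/mol, and the lower value belongs to the methyl member.

The difference, the methyl member's reaction energy less the trifluoromethyl member's, is what a formal exchange would cost or give: the methyl member's reaction forwards together with the trifluoromethyl member's backwards.

As the level changes, the trifluoromethyl member's reaction energy shifts by +8.2 kcal/mol, the methyl member's by +7.4 kcal/mol; the difference between the two changes by 0.8 kcal/mol, from -0.5 kcal/mol to -1.3 kcal/mol.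

Within the class (824 counted pairs from 468 reactions), the median sizes are 7.5 kcal/mol for the shift of a reaction energy and 0.5 kcal/mol for the change of a difference; in eight pairs out of ten the change stays at 1.0 kcal/mol or less; 551 pairs can be ranked at B3LYP-D3(BJ)/def2-SVP, and at B3LYP-D3(BJ)/def2-TZVP the ranking is unchanged in 502, reversed in none and lost, as too close, in 49; this pair was itself counted.

If the pair is a new one of this class, the difference at B3LYP-D3(BJ)/def2-SVP is kept as the estimate at B3LYP-D3(BJ)/def2-TZVP, with 1.0 kcal/mol either way covering eight cases out of ten; the lower member stays the lower in 502 of 551 pairs that can be ranked; the 0.5 kcal/mol of a difference compares with 7.5 kcal/mol for a reaction energy on its own: at least double; what is measured is the change of level, not the error of either level.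

For this pair the rule is off by 0.8 kcal/mol, a miss within the 1.0 kcal/mol that covers eight pairs in ten; and a ranking is possible at B3LYP-D3(BJ)/def2-TZVP (the methyl member lower) but not at B3LYP-D3(BJ)/def2-SVP.

How often such an estimate holds was counted on some computed cases of the class; for further cases it may hold less often.

B3LYP-D3(BJ)/def2-TZVP puts the reaction energies too high: on the same geometries ωB97M-V/def2-TZVP gives -28.2 kcal/mol for the trifluoromethyl member and -28.9 kcal/mol for the methyl member.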